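`Fc1ccc([C:1]#[N+:5][O-:9])cc1.C[C:8](C)=[CH2:6]>>C[C:8]1(C)[C:1](c2ccc(F)cc2)=[N:5][O:9][CH2:6]1`

`Fc1ccc([C:1]#[N+:5][O-:9])cc1.C[C:8](C(F)(F)F)=[CH2:6]>>C[C@@:8]1(C(F)(F)F)[C:1](c2ccc(F)cc2)=[N:5][O:9][CH2:6]1`

Read from left to right, both reactions drawn here are of one class: each is a 1,3-dipolar cycloaddition of a nitrile oxide to an alkene.

Both the methyl member and the trifluoromethyl member start from one and the same nitrile oxide. In that molecule a para-fluorophenyl ring is attached to C1, C1 is triply bonded to N5, and N5 carries O9; as drawn, N5 bears a formal positive charge and O9 a formal negative charge. Each alkene partner has a terminal methylene carbon, C6, doubly bonded to C8, and C8 carries a methyl group in both members. The reacting atoms are also common to the two reactions. The new bond C1-C8 forms between the nitrile oxide carbon and the substituted alkene carbon, and the new bond O9-C6 forms between the oxygen and the methylene end. No bond is drawn as broken outright: C8-C6 drops to a single bond, and C1-N5 is drawn as a double bond in the products. The one group that differs stands on C8: the methyl member has a second methyl group there, the trifluoromethyl member a trifluoromethyl group. This group is attached directly to an atom that gains a bond. Each product is a neutral five-membered ring of C1, N5, O9, C6 and C8, with the para-fluorophenyl ring on C1. In the product of the methyl member, C8 carries two methyl groups; in that of the trifluoromethyl member, it carries a methyl and a trifluoromethyl group and is drawn as a stereocentre of one configuration.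

The kind of energy and the medium stay the same throughout: electronic energy, in the gas phase; at 1.0 kcal/mol or less a gap counts as too close to call; the two barriers have the same kind of zero: the separated molecules; each structure is the one optimised at B3LYP-D3(BJ)/def2-SVP, whatever the level of its energy.

At B3LYP/def2-SVP, the methyl member has a barrier of 22.3 kcal/mol and the trifluoromethyl member one of 19.2 kcal/mol: the trifluoromethyl member has the lower barrier, by 3.1 kcal/mol.

At B3LYP-D3(BJ)/def2-SVP one finds a barrier of 13.2 kcal/mol for the methyl member and of 10.0 kcal/mol for the trifluoromethyl member, a gap of 3.2 kcal/mol with the trifluoromethyl member as the lower.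

The change from B3LYP/def2-SVP to B3LYP-D3(BJ)/def2-SVP moves the methyl member's barrier by -9.1 kcal/mol and the trifluoromethyl member's by -9.2 kcal/mol; the gap, the trifluoromethyl member's barrier less the methyl member's, goes from -3.1 kcal/mol to -3.2 kcal/mol: a move of 0.1 kcal/mol.

For the 781 pairs counted in this class, which 884 reactions make up, by size, the median move is 7.6 kcal/mol for a barrier and 0.5 kcal/mol for a gap, and eight gaps of ten move by 1.2 kcal/mol or less; where the gap is called at B3LYP/def2-SVP, in 420 pairs, the order holds at B3LYP-D3(BJ)/def2-SVP in 353, turns in 8 and is too close to call in 59; the count takes in this pair too.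

For a further pair of this class, the gap at B3LYP/def2-SVP carries over to B3LYP-D3(BJ)/def2-SVP as it is, within 1.2 kcal/mol in eight cases of ten; a single barrier is another matter: its median move, 7.6 kcal/mol, is at least twice the gap's, 0.5 kcal/mol; these numbers are on the change of level alone, not on how true either level is.

This pair's gap moves by 0.1 kcal/mol, within the allowance of 1.2 kcal/mol; the trifluoromethyl member has the lower barrier at B3LYP/def2-SVP and at B3LYP-D3(BJ)/def2-SVP alike: the order holds.

How often such an estimate holds was counted on some computed cases of the class; for further cases it may hold less often.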